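What sits on and next to the reacting atoms of `O=[C:6]1[CH2:1]/[C:3](=C\c2ccoc2)[O:8]1>>O=[C:6]=[O:8].C(c1ccoc1)=[C:3]=[CH2:1]`? C6 is a carbonyl carbon, double-bonded to an exocyclic oxygen and single-bonded to C1 and O8. C1 is a methylene group with two hydrogens, set between C6 and C3. C3 carries an exocyclic double bond to a carbon with one hydrogen, and that carbon bears a furan ring, attached at a ring carbon with no bond to the furan oxygen.

How are these atoms linked? C1, C3, O8 and C6 make up a four-membered ring.

The step drawn here, read from left to right, is a loss of carbon dioxide from a 4-alkylidene beta-lactone to an allene.

Which bonds break? C1-C6 breaks and O8-C3 breaks, and these two ring bonds stand opposite each other.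

What do the remaining ring bonds become? C1-C3 rises to a double bond in the allene `[CH2:1]=[C:3]=Cc1ccoc1`, whose central carbon is C3 and whose methylene end is C1. C6-O8 rises to a double bond in `O=[C:6]=[O:8]`, where C6 holds both oxygens.

The zero of every barrier is the reactant at its lowest located minimum; barriers are told in electronic energy, at B3LYP-D3(BJ)/def2-SVP; no structure was relaxed in a solvent model: each such model acts on the gas-phase geometries as they are.

This step's barrier stands at 48.8 kcal/mol in the gas phase and at 46.9 kcal/mol in a conductor-like polarizable continuum model of acetonitrile; the shift with the change of medium is -1.9 kcal/mol.

Among the steps counted for the class, 60 in all, the same change of medium shifts the barrier by -2.1 kcal/mol in the median, and by -3.6 kcal/mol to -0.5 kcal/mol in eight of ten; this step is one of the counted; it lies within that span.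

Where a further step of this class comes in, to get the barrier in the conductor-like model of acetonitrile, take 2.1 kcal/mol off the one in the gas phase, plus or minus 1.6 kcal/mol, the farthest that the span runs from its median; the margin is as wide as the shift scatters in the class and says nothing of a model's accuracy; more than half of the median shift is margin here (1.6 kcal/mol of 2.1 kcal/mol): the direction carries to a further step, the size much less so.

Worked through for this step, 48.8 kcal/mol less 2.1 kcal/mol equals 46.7 kcal/mol; the calculation in the conductor-like model of acetonitrile gives 46.9 kcal/mol, and that leaves 0.2 kcal/mol, inside the margin; the barrier in the gas phase, left as it is, lies 1.9 kcal/mol from the value computed in the conductor-like model of acetonitrile.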